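`COC(=O)[C:9](=[CH2:1])[CH2:4][S:2][C:6]#[N:5]>>COC(=O)[C:9]([CH2:1][N:5]=[C:6]=[S:2])=[CH2:4]`

`O=C[C:9](=[CH2:1])[CH2:4][S:2][C:6]#[N:5]>>O=C[C:9]([CH2:1][N:5]=[C:6]=[S:2])=[CH2:4]`

Taken from left to right as drawn, the one reaction is a [3,3]-sigmatropic rearrangement of an allylic cyanate or thiocyanate to an isocyanate or isothiocyanate and so is the other.

The single change between the two structures lies on C9: the methoxycarbonyl member bears a methoxycarbonyl group there, the formyl member a formyl group. On the left-hand side of each reaction stands a thiocyanate: the sulfur atom S2 links the methylene carbon C4 to the cyano carbon C6, whose nitrogen is N5, and C4 is attached to C9, which carries the methylene end C1 through a double bond. On the right-hand side stands an isothiocyanate, with its nitrogen on C1 and with C4 as the methylene end. In both reactions the right-hand side has the new bond N5-C1, and S2-C4 is lost. C6-S2 rises to a double bond, and N5-C6, triple on the left-hand side, is double on the right-hand side. C4-C9 rises to a double bond, and C9-C1 drops to a single bond. The changed group sits directly on C9, whose bonds to C1 and C4 change, and C9 stands next to C1 and C4, the atoms at which the new bond forms and the old one breaks. On each side of both reactions the group holds that position.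

Neither the kind of energy nor the level changes: each number is an electronic reaction energy at B3LYP-D3(BJ)/def2-SVP; reaction energies are ranked with their signs, the more negative being the lower, and not ranked at 1.0 kcal/mol or less apart; right-hand side less left-hand side, taken between the reactant and the product, each at its lowest located minimum: that is either member's reaction energy; reactants and products keep their gas-phase structures, and the solvent model is applied to these in a single-point calculation.

For the reaction energy in the gas phase the calculation returns -11.4 kcal/mol for the methoxycarbonyl member and -10.1 kcal/mol for the formyl member: the methoxycarbonyl member is lower in reaction energy by 1.3 kcal/mol.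

In a conductor-like polarizable continuum model of toluene the methoxycarbonyl member shows a reaction energy of -10.3 kcal/mol, the formyl member one of -9.3 kcal/mol; with a difference of 1.0 kcal/mol no lower member is named.

On paper, the formyl member's reaction forwards and the methoxycarbonyl member's backwards add up to an exchange, whose energy is the formyl member's reaction energy less the methoxycarbonyl member's.

The shifts from the gas phase to the conductor-like model of toluene are +1.1 kcal/mol (the methoxycarbonyl member) and +0.8 kcal/mol (the formyl member); the difference between the two changes by 0.3 kcal/mol, from +1.3 kcal/mol to +1.0 kcal/mol.

For 205 pairs from 147 reactions of the class, the median sizes are 1.5 kcal/mol for the shift of a reaction energy and 0.2 kcal/mol for the change of a difference; in eight pairs out of ten the change stays at 0.5 kcal/mol or less; ranking is possible in the gas phase for 151 pairs: in the conductor-like model of toluene the ranking comes out the same in 143, opposite in none, too close to call in 8; that count includes this pair.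

For a pair of the class that was not counted, take the difference as it stands in the gas phase and use that value in the conductor-like model of toluene: eight pairs out of ten stay within 0.5 kcal/mol; the lower member stays the lower in 143 of 151 pairs that can be ranked; the 0.2 kcal/mol of a difference compares with 1.5 kcal/mol for a reaction energy on its own: at least double; the counts compare one setting with the other and give no verdict on the continuum model.

Carried over unchanged, this pair's difference would be off by 0.3 kcal/mol, within the 0.5 kcal/mol allowed; the ranking that can be given in the gas phase, with the methoxycarbonyl member lower, is too close to call in the conductor-like model of toluene.

How often such an estimate holds was counted on some computed cases of the class; for further cases it may hold less often.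

On the same geometries the more reliable ωB97M-V/def2-TZVP gives gas-phase reaction energies of -3.0 kcal/mol for the methoxycarbonyl member and -1.9 kcal/mol for the formyl member.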